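How high is the barrier of the one step below?

The step: `[CH3:8][C:1]([O:5][C:7](N1CC(c2ncc(NC(=O)c3ccc(c(c3)Cl)OC)cc2C1)(C)C)=[O:3])(C)C>>c1(c(cc(C(Nc2cc3CN(CC(c3nc2)(C)C)[C:7](=[O:5])[OH:3])=O)cc1)Cl)OC.C[C:1](=[CH2:8])C`.

The reaction is a loss of isobutene from a tert-butyl carbamate.

Comparing the two sides, O3-H8 forms, while O5-C1 and C8-H8 break. C7 is the carbamate carbon, bonded to the ring nitrogen, to O3 and to O5. C1 is the quaternary carbon of the tert-butyl group, and it bears C8 and two further methyl groups. H8 sits on C8, one of the three methyl carbons. In the products C7-O3 drops to a single bond, C7-O5 becomes double, and C1-C8 turns into a double bond. The amide and the chlorinated methoxyarene lie elsewhere in the molecule, and none of these bonds belongs to them.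

What has to be known before any energy? How far apart are O5 and C1 at the transition state? Does H8 stand nearer to C8 or to O3 there? And are the two carbon-oxygen bonds at C7 equal in bond order?

A yardstick comes from the two sides. The two bonds that break are O5-C1 at 1.46 Å at the path's start and C8-H8 at 1.09 Å at the reactant end. The bond that forms is O3-H8 at 0.98 Å at the product end.

Now the saddle point itself. Its computed structure shows lengths of 1.36 Å for O3-H8 and 2.11 Å for O5-C1 and 1.27 Å for C8-H8 in the transition structure.

How much of each bond remains there? For that question, the bond orders are Wiberg values, computed with GFN2-xTB. The three bonds drawn as forming or breaking come out as O3-H8 with a bond order of 0.31 in the transition state, O5-C1 with a bond order of 0.25 and C8-H8 with a bond order of 0.52. At the carbamate carbon the structure has C7-O3 with a bond order of 1.33 and C7-O5 with a bond order of 1.39. On the tert-butyl side there is C1-C8 with a bond order of 1.35.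

Only the energies are open now, and they need their footing.

The neural network potential OrbMol v2 yielded both energies and geometries. The potential stands in for ωB97M-V/def2-TZVPD. The electronic energies were corrected by a small network trained on similar steps at the potential's target DFT level.

Numbers mean gas-phase free energy (low modes after Grimme, 1 atm and 298 K), counted from the reactant-side minimum.

How high, then, is this step? The computation shows an activation barrier of 36.8 kcal/mol. The path began from one starting conformer.

And where do the products lie? For the step as a whole there is an energy of reaction of 7.3 kcal/mol, from the first minimum to the last, the products staying together as one complex. Thermal terms stem from the uncorrected potential.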